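How does this step run, and how high is its barrier: `COC(=O)[N:8]=[N+:9]=[N-:3].C/[CH:5]=[CH:1]/C=O>>COC(=O)[N:8]1[N:9]=[N:3][C@@H:1](C=O)[C@@H:5]1C`?

Start with what sits on the reacting atoms. N8 carries the ester group, N3 is the end atom of the nitrogen chain, and N9 stands between N8 and N3. C1 carries the aldehyde group, C5 carries the methyl group, and a double bond joins C5 and C1. Partner A is `COC(=O)[N:8]=[N+:9]=[N-:3]`, which bears N3, N8 and N9, and partner B is `C/[CH:5]=[CH:1]/C=O`, which bears C1 and C5.

The step drawn here, read from left to right, is a 1,3-dipolar cycloaddition of an azide to an alkene.

Reading the drawing, two bonds form, N8-C5 and N3-C1, and they close a five-membered ring. C5-C1 drops to a single bond, and so does N8-N9. One convention before we weigh these bonds: by bond order is meant the Wiberg bond order in the IAO basis, by charge the IAO charge, at B3LYP-D3(BJ)/def2-SVP.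

Now for what a forecaster made of the structures alone. The forecaster reasoned that C5 would be the electron-poor end of the alkene. It reasoned that N8 would be the nucleophilic end of the azide. The forecaster expected N8 to pair with C5 and N3 to pair with C1. The forecaster expected N8-C5 to be further along than N3-C1 at the transition state. It expected N3-C1 to stay fairly long there. For the energy, the forecaster reasoned that the ester on N8 would deactivate the azide. The forecaster argued that two molecules would lose freedom on the way to a single transition state. The forecaster judged that both costs would weigh on the barrier.

Let us turn to the calculation. The path runs in one stage. The optimised structure has N8-C5 at 2.07 Å and N3-C1 at 2.28 Å at the transition state. For scale, the finished ring has an N8-C5 distance of 1.47 Å at the product end of the path and an N3-C1 distance of 1.49 Å. The blind forecast of 2.12 Å for N8-C5 at the transition state is 0.05 Å longer than the calculated value and counts as a hit. On the distance to C1, the forecast of 2.30 Å for N3-C1 is 0.02 Å longer than the calculated value and counts as a hit.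

How far has each bond come? The saddle point shows an N8-C5 bond order of 0.35 and an N3-C1 bond order of 0.29. N8-C5 has made 37% of its change in bond order, and N3-C1 has made 30% of its change in bond order. The blind forecast that N8-C5 would be further along than N3-C1 at the transition state has the numbers leaning in its favour: they put N8-C5 ahead, though not by enough on every measure for a firm call. The bonds already in place show an N8-N9 bond order of 1.35 at the transition state and a C5-C1 bond order of 1.45. The two forming bonds have made 34% of their change in bond order on average, and the saddle point is early.

What does it cost to reach this point? For the energies, the setting, unless another is named: free energy (harmonic, 1 atm), ωB97M-V/def2-TZVP//B3LYP-D3(BJ)/def2-SVP, the gas phase, with a barrier measured from the separated molecules. The climb comes out as a 32.7 kcal/mol barrier at ωB97M-V/def2-TZVP//B3LYP-D3(BJ)/def2-SVP in the gas phase, in free energy (harmonic, 1 atm), above the separated molecules. The blind forecast of 31.0 kcal/mol for the barrier in free energy (harmonic, 1 atm) above the separated molecules at ωB97M-V/def2-TZVP//B3LYP-D3(BJ)/def2-SVP in the gas phase lies 1.7 kcal/mol under the calculated value and counts as a hit.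

Which partner pays for being bent into shape? The electronic distortion energy of partner B at B3LYP-D3(BJ)/def2-SVP in the gas phase, 7.8 kcal/mol, is smaller than that of partner A, 21.5 kcal/mol. Against that cost stands an electronic interaction energy of -17.2 kcal/mol between the two distorted partners at the transition state at B3LYP-D3(BJ)/def2-SVP in the gas phase.

And where does the step end? It closes with a -10.3 kcal/mol reaction energy at ωB97M-V/def2-TZVP//B3LYP-D3(BJ)/def2-SVP in the gas phase, in free energy (harmonic, 1 atm), between the separate, relaxed molecules of the two sides.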